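Look at the two ends of the chain in `FC(F)[C:6](=[CH2:5])/[CH:3]=[CH:7]\[CH:1]=[CH:10]/[CH3:8]>>FC(F)/[C:6]([CH3:5])=[CH:3]/[CH:7]=[CH:1]\[CH:10]=[CH2:8]`. C8 is the methyl carbon at one end and holds H8. C5 is the methylene carbon at the other end, double-bonded to C6, and C6 also bears the difluoromethyl group. Between C6 and C8 run C3, C7, C1 and C10, each with one hydrogen. On the right-hand side, H8-C8 breaks and H8-C5 forms. C8-C10, C1-C7 and C3-C6 each rise to a double bond, while C10-C1, C7-C3 and C6-C5 each drop to a single bond. C5 ends up as a methyl group on C6, next to the difluoromethyl group, and C8 ends up as a bare vinyl end.

As drawn, from left to right, this step is a [1,7]-sigmatropic hydrogen shift.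

The forecaster pictured the chain coiled into a helix with the hydrogen bridging its two ends. The forecaster reasoned that the twist would cost some conjugation. It expected a barrier above that of a simple conformational change and below that of a disallowed shift. For the energy of the step, the forecaster reasoned that both sides would keep a conjugated triene and the same count of alkene substituents. It expected the gain from the trisubstituted alkene to roughly offset the loss of the disubstituted one. The forecaster judged that the difluoromethyl group on the more substituted alkene would slightly favour the product. It concluded that the step would be slightly downhill.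

The level is ωB97M-V/def2-TZVP//B3LYP-D3(BJ)/def2-SVP in the gas phase and the energies are given in electronic energy, unless something else is named; a barrier is counted from the reactant at its lowest located minimum.

For the climb to the saddle point, the calculation gives a barrier of 23.9 kcal/mol in electronic energy above the reactant at its lowest located minimum at ωB97M-V/def2-TZVP//B3LYP-D3(BJ)/def2-SVP in the gas phase. The blind forecast of 25.0 kcal/mol for the barrier in electronic energy above the reactant at its lowest located minimum at ωB97M-V/def2-TZVP//B3LYP-D3(BJ)/def2-SVP in the gas phase was 1.1 kcal/mol too high, which counts as a hit.

A chemist may want that climb in another kind of energy. With zero-point energy counted, the figure is a barrier of 21.3 kcal/mol in electronic energy with zero-point energy above the reactant at its lowest located minimum at ωB97M-V/def2-TZVP//B3LYP-D3(BJ)/def2-SVP in the gas phase. The enthalpy of activation is the heat content of the saddle point minus that of the reactant, with zero-point and thermal vibrational energy included. Here the calculation has a barrier of 20.4 kcal/mol in enthalpy above the reactant at its lowest located minimum at ωB97M-V/def2-TZVP//B3LYP-D3(BJ)/def2-SVP in the gas phase. Next comes a barrier of 22.7 kcal/mol in free energy (harmonic, 1 atm) above the reactant at its lowest located minimum at ωB97M-V/def2-TZVP//B3LYP-D3(BJ)/def2-SVP in the gas phase. Changing the standard state gives a barrier of 22.7 kcal/mol in free energy (harmonic, 1 M) above the reactant at its lowest located minimum at ωB97M-V/def2-TZVP//B3LYP-D3(BJ)/def2-SVP in the gas phase. Handling the low modes differently yields a barrier of 22.4 kcal/mol in free energy (low modes after Grimme, 1 atm) above the reactant at its lowest located minimum at ωB97M-V/def2-TZVP//B3LYP-D3(BJ)/def2-SVP in the gas phase. That treatment at the other standard state leaves a barrier of 22.4 kcal/mol in free energy (low modes after Grimme, 1 M) above the reactant at its lowest located minimum at ωB97M-V/def2-TZVP//B3LYP-D3(BJ)/def2-SVP in the gas phase.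

All of these start from the reactant at its lowest located minimum. Starting the count at the end of the path instead gives a barrier of 22.8 kcal/mol in electronic energy above the minimum at the reactant end of the path at ωB97M-V/def2-TZVP//B3LYP-D3(BJ)/def2-SVP in the gas phase.

Now for where the step leads. The path closes with a -1.5 kcal/mol reaction energy in electronic energy between the minima at the two ends of the path at ωB97M-V/def2-TZVP//B3LYP-D3(BJ)/def2-SVP in the gas phase. The calculation also shows a -1.2 kcal/mol reaction energy in electronic energy between the minima at the two ends of the path at B3LYP-D3(BJ)/def2-SVP in the gas phase. The two sides show a -5.6 kcal/mol reaction energy in electronic energy between the separate, relaxed molecules of the two sides at ωB97M-V/def2-TZVP//B3LYP-D3(BJ)/def2-SVP in the gas phase. The blind forecast of -1.5 kcal/mol for the reaction energy in electronic energy between the separate, relaxed molecules of the two sides at ωB97M-V/def2-TZVP//B3LYP-D3(BJ)/def2-SVP in the gas phase was 4.1 kcal/mol too high.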